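In `COC(=O)[N:6]=[N+:3]=[N-:9]` the methoxycarbonyl group sits on N6, at one end of the three nitrogens N6, N3 and N9. In `C/[CH:8]=[CH:5]/C(=O)CC` a carbonyl group sits on C5 and a methyl group on C8, so each end of the double bond carries one substituent.

What do these two molecules do to each other? The step as drawn is `COC(=O)[N:6]=[N+:3]=[N-:9].CCC(=O)/[CH:5]=[CH:8]/C>>CCC(=O)[C@H:5]1[N:9]=[N:3][N:6](C(=O)OC)[C@@H:8]1C`. Two bonds form, N6-C8 and N9-C5. C8-C5 drops to a single bond, and N6-N3 drops to a single bond. The product `CCC(=O)[C@H]1N=NN(C(=O)OC)[C@@H]1C` holds a five-membered ring. The step drawn here, read from left to right, is a 1,3-dipolar cycloaddition of an azide to an alkene.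

How high should the barrier be? The forecaster reasoned that the ester group on N6 and the carbonyl group on C5 would each lower the frontier orbitals of their own molecule. It expected a mismatched pairing and a barrier somewhat above that of a simple alkyl azide adding to a plain alkene. The forecaster thought the methyl group on C8 would push the barrier up as well.

How far downhill should the step go? The forecaster reasoned that trading two pi bonds for two sigma bonds would make the step clearly exothermic. It expected the lost conjugation of the enone to take part of that gain back.

Now the calculation. Here the level is ωB97M-V/def2-TZVP//B3LYP-D3(BJ)/def2-SVP in the gas phase, energies are told in electronic energy and a barrier is measured from the separated molecules, save where something else is named. The calculation finds a 17.6 kcal/mol barrier in electronic energy above the separated molecules at ωB97M-V/def2-TZVP//B3LYP-D3(BJ)/def2-SVP in the gas phase. The blind forecast of 23.0 kcal/mol for the barrier in electronic energy above the separated molecules at ωB97M-V/def2-TZVP//B3LYP-D3(BJ)/def2-SVP in the gas phase lies 5.4 kcal/mol over the calculated value.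

Does the count have to start from the separated molecules? A second count yields a 23.4 kcal/mol barrier in electronic energy above the complex of the two partners at ωB97M-V/def2-TZVP//B3LYP-D3(BJ)/def2-SVP in the gas phase. The level of the geometries has its own count of the two zeros. There, counted from the complex of the two partners the barrier in electronic energy at B3LYP-D3(BJ)/def2-SVP in the gas phase is 9.0 kcal/mol higher than counted from the separated molecules. One caution: in a basis of this size each partner borrows the other's basis functions once the two are close, which lowers the complex and the transition state by a few kcal/mol against the separated molecules (basis-set superposition).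

What do other levels make of the same structures? The geometries stay fixed for this comparison, and only the energy evaluation changes. Side by side, with the saddle point and the minima on both sides kept as optimised at B3LYP-D3(BJ)/def2-SVP, the barrier in electronic energy above the separated molecules in the gas phase comes to 10.6 kcal/mol at B3LYP-D3(BJ)/def2-SVP, 17.4 kcal/mol at B3LYP/6-31G(d), 14.9 kcal/mol at B3LYP-D3(BJ)/def2-TZVP and 17.6 kcal/mol at ωB97M-V/def2-TZVP. Two shifts can be read from there. Set against B3LYP-D3(BJ)/def2-SVP, B3LYP/6-31G(d)//B3LYP-D3(BJ)/def2-SVP raises the barrier, counted from the separated molecules, by 6.8 kcal/mol; both barriers are in electronic energy in the gas phase. Set against B3LYP-D3(BJ)/def2-SVP, B3LYP-D3(BJ)/def2-TZVP//B3LYP-D3(BJ)/def2-SVP raises the barrier, counted from the separated molecules, by 4.3 kcal/mol; both barriers are in electronic energy in the gas phase.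

Where does the step lead? The step has a reaction energy of -29.9 kcal/mol in electronic energy between the separate, relaxed molecules of the two sides at ωB97M-V/def2-TZVP//B3LYP-D3(BJ)/def2-SVP in the gas phase. The blind forecast of -24.0 kcal/mol for the reaction energy in electronic energy between the separate, relaxed molecules of the two sides at ωB97M-V/def2-TZVP//B3LYP-D3(BJ)/def2-SVP in the gas phase lies 5.9 kcal/mol over the calculated value. The path has a reaction energy of -24.1 kcal/mol in electronic energy between the minima at the two ends of the path at ωB97M-V/def2-TZVP//B3LYP-D3(BJ)/def2-SVP in the gas phase. The same path has a reaction energy of -18.9 kcal/mol in electronic energy between the minima at the two ends of the path at B3LYP-D3(BJ)/def2-SVP in the gas phase.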